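Note to self, keep this one straight. Read the drawing first: `CO[Si](OC)(OC)[C@@H:6]([O:1][CH:8]=[CH2:2])[CH:3]=[CH2:4]>>CO[Si](OC)(OC)/[CH:6]=[CH:3]/[CH2:4][CH2:2][CH:8]=[O:1]`. On the left, C6 carries a hydrogen, the trimethoxysilyl group, O1 and the vinyl carbon C3. C3 is double-bonded to C4, and O1 is joined to C8, which is double-bonded to C2. So a chain of six atoms runs C2, C8, O1, C6, C3, C4, with a methylene end at each terminus and the silicon group hanging off C6. On the right, C2-C4 forms and O1-C6 breaks. C8-O1 rises to a double bond, and the aldehyde end of the product is there. C6-C3 rises to a double bond, and the silicon group stays on C6. C2-C8 and C3-C4 each drop to a single bond.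

The step drawn here, read from left to right, is a Claisen-type [3,3]-sigmatropic rearrangement of an allyl vinyl or allyl aryl ether, sulfide or amine.

Open points. How high is the saddle point between these two ends? How many different numbers can honestly be called its barrier, and how far apart do they lie? Where does the step end, measured from the start?

In the calculation the transition state has the reacting atoms in a ring of six, in a chair. Start with the bare electronic surface. Barriers are counted from the reactant at its lowest located minimum; unless something else is named they are given in electronic energy, in the gas phase, at ωB97M-V/def2-TZVP//B3LYP-D3(BJ)/def2-SVP. On that footing the step has a barrier in electronic energy above the reactant at its lowest located minimum at ωB97M-V/def2-TZVP//B3LYP-D3(BJ)/def2-SVP in the gas phase that comes to 29.7 kcal/mol. With zero-point energy included, the calculation arrives at a barrier in electronic energy with zero-point energy above the reactant at its lowest located minimum at ωB97M-V/def2-TZVP//B3LYP-D3(BJ)/def2-SVP in the gas phase that comes to 29.0 kcal/mol.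

Enthalpy is the next kind, and here the step has a barrier in enthalpy above the reactant at its lowest located minimum at ωB97M-V/def2-TZVP//B3LYP-D3(BJ)/def2-SVP in the gas phase that comes to 28.5 kcal/mol. Going from electronic energy to enthalpy at B3LYP-D3(BJ)/def2-SVP in the gas phase lowers the barrier, counted from the reactant at its lowest located minimum, by 1.2 kcal/mol.

Then free energy with harmonic vibrations, where the saddle point comes with a barrier in free energy (harmonic, 1 atm) above the reactant at its lowest located minimum at ωB97M-V/def2-TZVP//B3LYP-D3(BJ)/def2-SVP in the gas phase that comes to 30.2 kcal/mol. Going from electronic energy to free energy (harmonic, 1 atm) at B3LYP-D3(BJ)/def2-SVP in the gas phase moves the barrier, counted from the reactant at its lowest located minimum, by 0.5 kcal/mol, which counts as about the same.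

The soft vibrations get their own treatment. The treatment of low modes after Grimme gives each vibration an entropy between that of a harmonic oscillator and that of a free rotor, closer to the rotor the softer the vibration, while zero-point energy and enthalpy stay harmonic. With those low modes the step has a barrier in free energy (low modes after Grimme, 1 atm) above the reactant at its lowest located minimum at ωB97M-V/def2-TZVP//B3LYP-D3(BJ)/def2-SVP in the gas phase that comes to 29.8 kcal/mol.

The standard state comes at the end of the list. The other standard state brings a barrier in free energy (harmonic, 1 M) above the reactant at its lowest located minimum at ωB97M-V/def2-TZVP//B3LYP-D3(BJ)/def2-SVP in the gas phase that comes to 30.2 kcal/mol. With the low modes treated after Grimme, the same change brings a barrier in free energy (low modes after Grimme, 1 M) above the reactant at its lowest located minimum at ωB97M-V/def2-TZVP//B3LYP-D3(BJ)/def2-SVP in the gas phase that comes to 29.8 kcal/mol.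

Last question, where the step leads. The path has a reaction energy in electronic energy between the minima at the two ends of the path at B3LYP-D3(BJ)/def2-SVP in the gas phase that comes to -22.1 kcal/mol. It also has a reaction energy in electronic energy between the minima at the two ends of the path at ωB97M-V/def2-TZVP//B3LYP-D3(BJ)/def2-SVP in the gas phase that comes to -21.7 kcal/mol.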